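Take the drawing and read off which groups sit on the reacting atoms: `COc1ccc([C:2]2([C:3](=O)[N:4]=[N+:7]=[N-:5])CCC2)cc1>>COc1ccc([C:2]2([N:4]=[C:3]=O)CCC2)cc1.[N:7]#[N:5]`. As drawn, from left to right, this step is a Curtius rearrangement. What do you have on the left? One molecule, `COc1ccc([C:2]2([C:3](=O)[N:4]=[N+:7]=[N-:5])CCC2)cc1`, an acyl azide. C3 is its carbonyl carbon, and it joins C2 to the azide chain of N4, N7 and N5. N4 is the chain's nitrogen next to the carbonyl, with a single bond to C3 and a double bond to N7. Where are the formal charges? N7 carries a plus and N5 a minus. What sits on C2? A para-methoxyphenyl group and two methylene carbons of a ring, besides C3. That ring is a four-membered carbon ring.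

And on the right? Two molecules stand there: `COc1ccc([C:2]2([N:4]=[C:3]=O)CCC2)cc1`, an isocyanate, and `[N:7]#[N:5]`, dinitrogen, which holds N7 and N5. Neither of them carries a formal charge. Which bond is new? C2-N4 forms, and the nitrogen now sits on the ring carbon that held the carbonyl group on the left. Which bonds are gone? C2-C3 breaks, and N4-N7 breaks. What about the bonds that change without breaking? C3-N4, drawn single on the left, rises to a double bond. N7-N5, drawn double on the left, is a triple bond in dinitrogen.

Energies, geometries and harmonic frequencies alike come from B3LYP-D3(BJ)/def2-SVP, gas phase; both reaction energies are differences between the separate, relaxed molecules of the two sides, product side less reactant side; in this class one molecule becomes two; 298.15 K, every species an ideal gas at 1 atm. The correction of this step is -13.3 kcal/mol: its reaction energy is -43.6 kcal/mol in electronic energy and -56.9 kcal/mol in free energy. One molecule ends as two, so vibration has turned into free motion: the entropy term alone comes to -11.6 kcal/mol; the rest of the correction, -1.7 kcal/mol, is zero-point energy and thermal enthalpy. Across all classes, over 8,144 computed steps in which one molecule becomes two (none larger than 24 non-hydrogen atoms), the correction has a median of -15.1 kcal/mol, and four in five lie between -17.1 kcal/mol and -13.3 kcal/mol; for a similar step of a class not counted here: take 15.1 kcal/mol off its electronic reaction energy; margin 2.0 kcal/mol. The margin is too narrow for some kinds of splitting, though, which take off about 18 kcal/mol. In this class by itself 224 steps are counted: a median correction of -12.7 kcal/mol, with four in five from -13.3 kcal/mol to -12.0 kcal/mol; the step told here stands at the lower end of that range. Knowing the class sharpens the estimate: take 12.7 kcal/mol off the electronic reaction energy of a further step to reach the one in free energy, margin 0.7 kcal/mol (how far that range reaches from its median); the margins told here describe the correction's spread, not the reaction energy's accuracy. On this step the coarser rule gives -58.7 kcal/mol against -56.9 kcal/mol computed: 1.8 kcal/mol apart, inside the coarser rule's margin of 2.0 kcal/mol. With the class known, -43.6 kcal/mol less 12.7 kcal/mol comes to -56.3 kcal/mol, which leaves 0.6 kcal/mol to the computed -56.9 kcal/mol, inside the class's margin of 0.7 kcal/mol; the nearer estimate is the class's. B3LYP-D3(BJ)/def2-SVP puts this step's electronic reaction energy too high: on the same geometries ωB97M-V/def2-TZVP gives -53.4 kcal/mol.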